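Exam question: trace the step `CC(C)(C)[CH:7]=[N+:8]=[N-:4].C/[CH:2]=[CH:1]\C=O>>CC(C)(C)[C@H:7]1[N:8]=[N:4][C@@H:1](C=O)[C@H:2]1C` from its structures along its path toward the product end, and state its barrier.

The answer starts from the groups on the reacting atoms. In `CC(C)(C)[CH:7]=[N+:8]=[N-:4]` a tert-butyl group sits on C7, and C7 also carries one hydrogen. C7 is double-bonded to N8, the central nitrogen, and N8 is double-bonded to the terminal nitrogen N4; as drawn, N8 bears the formal positive charge and N4 the formal negative charge. In `C/[CH:2]=[CH:1]\C=O` the carbon-carbon double bond is C2-C1. A methyl group sits on C2, the aldehyde group sits on C1, and each of these two carbons also carries one hydrogen.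

As drawn, from left to right, this step is a 1,3-dipolar cycloaddition of a diazo compound to an alkene.

Two bonds form: C7-C2 and N4-C1. C7-N8 drops to a single bond, and C2-C1 drops to a single bond. N8-N4 is drawn double on both sides. The product as drawn holds a ring of five atoms. The chain C7, N8, N4 supplies three of them, and C2-C1 supplies the other two. In that ring the tert-butyl group stands on C7, the methyl group on C2 and the aldehyde group on C1.

Now the path. What follows is electronic energy at B3LYP-D3(BJ)/def2-SVP in the gas phase, with each barrier counted from the complex of the two partners, wherever nothing else is named. Bond orders are Wiberg bond orders in the IAO basis. The two bonds to look at are C7-C2 and N4-C1. 25% of the way along the stretch of the path in which the bonds change, the electronic energy at B3LYP-D3(BJ)/def2-SVP in the gas phase lies 13.4 kcal/mol above the complex of the two partners; C7-C2 measures 2.40 Å (bond order 0.21), N4-C1 measures 2.54 Å (0.10).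

Where does the transition state lie? The transition state is reached at 41% of the stretch of the path in which the bonds change. What do C7-C2 and N4-C1 measure at that point of the path? 41% of the way along the stretch of the path in which the bonds change, the electronic energy at B3LYP-D3(BJ)/def2-SVP in the gas phase lies 16.2 kcal/mol above the complex of the two partners; C7-C2 measures 2.17 Å (bond order 0.43), N4-C1 measures 2.38 Å (0.23).

How high is the barrier? The climb comes out as a barrier that comes to 16.2 kcal/mol in electronic energy above the complex of the two partners at B3LYP-D3(BJ)/def2-SVP in the gas phase. Beside it stands a barrier that comes to 18.4 kcal/mol in electronic energy above the complex of the two partners at ωB97M-V/def2-TZVP//B3LYP-D3(BJ)/def2-SVP in the gas phase.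

How far have the two forming bonds come at the transition state, going by bond order? The two forming bonds have made 34% of their change in bond order at the transition state, on average: by that measure (under 40% early, over 60% late) it is early; where it lies on the way, in per cent of the stretch, is another measure. At the transition state the reacting atoms form a ring of five atoms, and the shape is s-cis: the carbonyl group on C1, which is a non-reacting group, has its oxygen on the same side of its bond to C1 as the double bond C2-C1. Along the path the bonds change in one stage.

On the far side of the transition state, C7-C2 and N4-C1 are again the bonds to look at. 98% of the way along the stretch of the path in which the bonds change, the electronic energy at B3LYP-D3(BJ)/def2-SVP in the gas phase lies 13.4 kcal/mol below the complex of the two partners; C7-C2 measures 1.59 Å (bond order 0.95), N4-C1 measures 1.62 Å (0.87).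

From the point at 98% of that stretch the energy has 3.7 kcal/mol yet to fall to the minimum at the product end of the path. The calculation gives a reaction energy that comes to -17.1 kcal/mol in electronic energy between the minima at the two ends of the path at B3LYP-D3(BJ)/def2-SVP in the gas phase. This step's reaction energy is better taken from ωB97M-V/def2-TZVP, which on the same geometries gives -26.1 kcal/mol.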